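I begin with what the forecaster had. The forecaster saw the structures, the bonds that change, the level and the medium. It saw no number of the calculation. Here is the step as drawn: `N1([C@@H]2[C@H](C[C@H]1C#N)C2)C(=O)[C@@H]1[C@@H](CC)CC[N:3]1CCC[CH2:2][Br:1]>>C1[CH2:2][N+:3]2(CC[C@H](CC)[C@H]2C(=O)N2[C@@H](C[C@H]3[C@@H]2C3)C#N)CC1.[Br-:1]`. In kind, the step is a displacement of bromide by an amine of the same chain, which closes a ring.

I read the drawing myself before anything else. N3 is a ring nitrogen bearing a chain of four carbons. The terminal carbon of that chain is C2, and C2 carries Br1. N3-C2 forms. C2-Br1 breaks. The new ring in the product is five-membered. The product nitrogen carries a positive charge, and bromide is an anion. That much is fixed, so I move on to the reasoning.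

The forecaster reasoned that two neutral groups would become separated charges. It thought only the attraction inside the ion pair would compensate. It argued that this would push the barrier up. It thought the tether would help with the entropy cost of bringing the partners together. The forecaster mistakenly held that a five-membered closure should struggle to reach a collinear approach of nitrogen, carbon and bromine, though such a closure is favoured and readily comes close to collinear. The forecaster judged N3 a weaker nucleophile than a simple trialkylamine, because the neighbouring amide group would withdraw electrons. It reasoned that a primary carbon at C2 and bromide as leaving group would ease the barrier. The forecaster concluded with one figure for the barrier.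

Then the geometry. The forecaster argued that C2-Br1 would have to stretch a great deal before the ion pair gained stabilisation. It expected N3-C2 to be fairly advanced at the transition state. It thought the supposed ring constraint would keep that bond from becoming very short.

Now I turn to the calculation. OrbMol v2 (a neural network potential) produced geometries and energies. Barriers start from the minimum at the start of the path, as gas-phase free energy (298 K, 1 atm, low modes treated after Grimme), unless noted.

Energy comes first. The step as a whole carries a -1.1 kcal/mol reaction energy, from start to end of the path, where the products lie together as an ion pair. For the climb, the computation gives a barrier of 22.9 kcal/mol. The blind forecast of 25.0 kcal/mol for the barrier came out 2.1 kcal/mol too high. The barrier comes from one starting conformer.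

Next I go to the saddle point. GFN2-xTB gave the Wiberg bond orders.

I take the nitrogen side. Here I find a bond order of 0.29 for N3-C2 at the saddle. Beside it I set N3-C2 measuring 1.52 Å in the path's last minimum and N3-C2 measuring 2.08 Å at the saddle point. The forecast of 2.05 Å for N3-C2 lay 0.03 Å too short.

Then the bromine side. The optimised structure has a bond order of 0.59 for C2-Br1. In length I compare C2-Br1 measuring 1.95 Å in the path's first minimum with C2-Br1 at 2.46 Å in the transition state. The forecast of 2.50 Å for C2-Br1 proved 0.04 Å too long. The potential was fitted to ωB97M-V/def2-TZVPD.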